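Two new bonds have to be made in `CC(C)C[C:6]([C:1](C)=[O:3])=[C:10]=[O:8].C[CH:5]=[O:7]>>CC(C)C[C:6]1=[C:1](C)[O:3][C@@H:5](C)[O:7][C:10]1=[O:8]`: O3-C5 and C10-O7. Neither molecule loses an atom, but the drawn double bonds have to shift: C5-O7, O3-C1 and C6-C10 each drop to a single bond, and C1-C6 rises to a double bond. The step drawn here, read from left to right, is a [4+2] cycloaddition of an alpha-oxoketene with a carbonyl compound to a 1,3-dioxin-4-one.

C10, the ketene carbon, bonds to O7, the aldehyde oxygen, and O3, the ketone oxygen, bonds to C5, the aldehyde carbon, so a ring of six atoms closes. The methyl group on C1 and the isobutyl chain on C6 stay where they are drawn. All of this can be read off the structures; the height of the pass cannot.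

The saddle point and the minima on both sides were optimised at B3LYP-D3(BJ)/def2-SVP, and each of the other two levels is a single point on those structures. A synthetic chemist handed a barrier wants to know what the figure is tied to. What does a change of level do to this one saddle point? How high is the barrier at each level? And how much energy does the finished ring hold in hand at each?

What follows is electronic energy at B3LYP-D3(BJ)/def2-SVP in the gas phase wherever nothing else is named, with each barrier counted from the separated molecules. The first change touches the basis set alone. Set against B3LYP-D3(BJ)/def2-SVP, B3LYP-D3(BJ)/6-31G(d)//B3LYP-D3(BJ)/def2-SVP moves the barrier, counted from the separated molecules, by 0.2 kcal/mol, which counts as about the same, both in electronic energy in the gas phase. The second change replaces functional and basis set in one move. Set against B3LYP-D3(BJ)/def2-SVP, ωB97X-D/def2-TZVP//B3LYP-D3(BJ)/def2-SVP raises the barrier, counted from the separated molecules, by 6.2 kcal/mol, both in electronic energy in the gas phase.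

Now the barriers themselves, in the same order, starting from the level that supplied the structures. There the step has a barrier of 3.1 kcal/mol in electronic energy above the separated molecules at B3LYP-D3(BJ)/def2-SVP in the gas phase. With the basis set changed, the step has a barrier of 3.0 kcal/mol in electronic energy above the separated molecules at B3LYP-D3(BJ)/6-31G(d)//B3LYP-D3(BJ)/def2-SVP in the gas phase. With functional and basis set both changed, the calculation shows a barrier of 9.3 kcal/mol in electronic energy above the separated molecules at ωB97X-D/def2-TZVP//B3LYP-D3(BJ)/def2-SVP in the gas phase.

That leaves the two ends of the step, the ring on one side and the ketene and the aldehyde on the other. The level that supplied the structures gives a reaction energy of -34.2 kcal/mol in electronic energy between the separate, relaxed molecules of the two sides at B3LYP-D3(BJ)/def2-SVP in the gas phase. The change of basis set brings a reaction energy of -33.6 kcal/mol in electronic energy between the separate, relaxed molecules of the two sides at B3LYP-D3(BJ)/6-31G(d)//B3LYP-D3(BJ)/def2-SVP in the gas phase. The change of functional and basis set brings a reaction energy of -31.0 kcal/mol in electronic energy between the separate, relaxed molecules of the two sides at ωB97X-D/def2-TZVP//B3LYP-D3(BJ)/def2-SVP in the gas phase.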